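Look at what has to be made and broken in `Fc1ccc([C:7]#[N+:2][O-:4])cc1.CCO[C:1]#[CH:9]>>CCO[c:1]1[c:7](-c2ccc(F)cc2)[n:2][o:4][cH:9]1`: C7-C1 and O4-C9 are the two bonds that form, and no bond breaks as drawn. The step drawn here, read from left to right, is a 1,3-dipolar cycloaddition of a nitrile oxide to an alkyne. What are the two molecules? On the left you have the nitrile oxide, whose reacting atoms make a chain of three: C7 is triple-bonded to N2, and N2 is singly bonded to O4. N2 carries the formal positive charge and O4 the formal negative one. C7 bears a phenyl ring with a fluorine para to it. The partner is the alkyne ethoxyacetylene. Its C1 bears the ethoxy group through the ether oxygen, and its C9 bears a hydrogen. Which end goes where? You can read that off the product: C1, the ethoxy-bearing carbon, is joined to C7, and C9, the hydrogen-bearing end, is joined to O4. A five-membered ring of O4, N2, C7, C1 and C9 closes, and that ring is an isoxazole. What happens to the multiple bonds? C7-N2 drops to a double bond, and C1-C9 drops to a double bond too. And the charges? The product is drawn with no formal charge on N2 or on O4. The geometries are those optimised in the gas phase, and a solvent model enters by single-point energies on them; every barrier here is an electronic energy at B3LYP-D3(BJ)/def2-SVP; as its zero a barrier has the separated molecules. This step's barrier is 11.4 kcal/mol in the gas phase and 12.9 kcal/mol in a conductor-like polarizable continuum model of toluene, and the shift is +1.5 kcal/mol. Among the steps counted for the class, 285 in all, eight of ten shifts lie from +0.6 kcal/mol to +1.6 kcal/mol, around a median of +1.1 kcal/mol; this step, itself counted, lies within that span. Should a further step of the class come up, its barrier in the gas phase plus 1.1 kcal/mol stands for the one in the conductor-like model of toluene, plus or minus 0.5 kcal/mol, the farthest that the span runs from its median; the margin is on the shift alone, not on how true the continuum model is. Carried out on this step, the rule gives 11.4 kcal/mol plus 1.1 kcal/mol, that is 12.5 kcal/mol; the barrier computed in the conductor-like model of toluene is 12.9 kcal/mol; the two lie 0.4 kcal/mol apart, inside the margin; had nothing been added, 1.5 kcal/mol would lie between the two.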